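Exam question: on structures optimised at a single level of theory, how far does the barrier of the step below differ from level to level?

The step as drawn is `C=[C:1](OC(N)=O)[C:3](=O)[CH3:7]>>O=[C:3]=[CH2:7].C=[CH:1]OC(N)=O`. In the reactant, C1 carries a doubly bound methylene end, an oxygen bearing the carbamoyl group, and the carbonyl carbon C3. C3 in turn carries the methyl carbon C7, which holds H7. H7 passes from C7 to C1: C7-H7 breaks and C1-H7 forms. C1-C3 breaks as well, and C7-C3 rises to a double bond. One molecule thus becomes two: `[CH2:7]=[C:3]=O`, in which C3 is doubly bound to both its oxygen and C7, and `C=[CH:1]OC(N)=O`, in which the former H7 stands on C1. At the saddle point the reacting atoms C1, C3, C7 and H7 form a ring of four atoms.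

The saddle point and the minima on both sides were optimised at B3LYP-D3(BJ)/def2-SVP in the gas phase, and every other level is a single point on those geometries. How high is the barrier at that level? What do the other levels give for the same saddle point? And how far does each of them stand from the geometry's own level?

In what comes, barriers are counted from the minimum at the reactant end of the path; unless something else is named they are given in electronic energy, in the gas phase, at B3LYP-D3(BJ)/def2-SVP. The step carries a barrier of 81.7 kcal/mol in electronic energy above the minimum at the reactant end of the path at B3LYP-D3(BJ)/def2-SVP in the gas phase. Taking the dispersion term out of the energy leaves a barrier of 82.1 kcal/mol in electronic energy above the minimum at the reactant end of the path at B3LYP/def2-SVP//B3LYP-D3(BJ)/def2-SVP in the gas phase. Two levels remain, each with another functional and another basis set. One of them assigns the step a barrier of 84.9 kcal/mol in electronic energy above the minimum at the reactant end of the path at M06-2X/def2-TZVP//B3LYP-D3(BJ)/def2-SVP in the gas phase. The other assigns it a barrier of 85.4 kcal/mol in electronic energy above the minimum at the reactant end of the path at ωB97M-V/def2-TZVP//B3LYP-D3(BJ)/def2-SVP in the gas phase.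

The two ends of the path can be set against each other at the same four levels. The geometry's own level gives a reaction energy of 25.7 kcal/mol in electronic energy between the minima at the two ends of the path at B3LYP-D3(BJ)/def2-SVP in the gas phase. Taking the dispersion term out leaves a reaction energy of 24.0 kcal/mol in electronic energy between the minima at the two ends of the path at B3LYP/def2-SVP//B3LYP-D3(BJ)/def2-SVP in the gas phase. The third level assigns the step a reaction energy of 24.1 kcal/mol in electronic energy between the minima at the two ends of the path at M06-2X/def2-TZVP//B3LYP-D3(BJ)/def2-SVP in the gas phase. The fourth assigns it a reaction energy of 24.6 kcal/mol in electronic energy between the minima at the two ends of the path at ωB97M-V/def2-TZVP//B3LYP-D3(BJ)/def2-SVP in the gas phase.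

Now the shifts, in the same order of levels. For the dispersion term alone, at B3LYP-D3(BJ)/def2-SVP, in electronic energy, the D3(BJ) dispersion term moves the barrier, counted from the minimum at the reactant end of the path, by 0.4 kcal/mol, which counts as about the same. Next, in electronic energy in the gas phase, the change from B3LYP-D3(BJ)/def2-SVP to M06-2X/def2-TZVP//B3LYP-D3(BJ)/def2-SVP raises the barrier, counted from the minimum at the reactant end of the path, by 3.2 kcal/mol. Finally, in electronic energy in the gas phase, the change from B3LYP-D3(BJ)/def2-SVP to ωB97M-V/def2-TZVP//B3LYP-D3(BJ)/def2-SVP raises the barrier, counted from the minimum at the reactant end of the path, by 3.7 kcal/mol.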